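`CC[O:2][C@:8]1(CN(C)C(C)=O)[N:1]=[N:6]1`

What is each molecule in this step, which bonds are gone on the product side, and what margin belongs to a further step of its class? The reacting carbon C8 carries an ethoxy group, attached through O2, and a methylene group whose other neighbour is an amide nitrogen; that nitrogen also bears a methyl group and an acetyl group. C8 is also bonded to N1 and to N6, and these two nitrogens bear nothing else. The reaction as drawn is `CC[O:2][C@:8]1(CN(C)C(C)=O)[N:1]=[N:6]1>>CC[O:2][C:8]CN(C)C(C)=O.[N:1]#[N:6]`. As drawn, from left to right, this step is a loss of dinitrogen from a diazirine to a carbene. The left side holds one molecule, the diazirine `CC[O:2][C:8]1(CN(C)C(C)=O)[N:1]=[N:6]1`. Its ring has three members, one carbon and two nitrogens, and a double bond joins the two nitrogens. The right side holds two molecules, the carbene `CC[O:2][C:8]CN(C)C(C)=O` and dinitrogen `[N:1]#[N:6]`. Two bonds break, C8-N1 and C8-N6, and no bond forms between atoms that were apart. N1-N6 rises to a triple bond, and N1 and N6 leave as one neutral molecule. In the carbene, C8 has two neighbours, O2 and the methylene carbon. A reaction energy is the difference between the separate, relaxed molecules of the two sides; the geometries come from B3LYP-D3(BJ)/def2-SVP and stay the same at both levels; all energies are electronic energies in the gas phase. From B3LYP/def2-SVP to B3LYP-D3(BJ)/def2-SVP this step's reaction energy goes from 1.8 kcal/mol to 5.9 kcal/mol; the shift is +4.1 kcal/mol. In this class, with 107 steps counted, shifts run from +2.5 kcal/mol to +4.5 kcal/mol in eight cases of ten, with a median of +3.3 kcal/mol; among those counted, this step lies inside that span. As to a further step of the class, add 3.3 kcal/mol to the value at B3LYP/def2-SVP, and the result estimates its reaction energy at B3LYP-D3(BJ)/def2-SVP, with a margin of 1.2 kcal/mol, that span's farthest reach from its median; such a margin covers the move from one level to the other and says nothing of the error left at the second. On this step: 1.8 kcal/mol plus 3.3 kcal/mol gives 5.1 kcal/mol, where B3LYP-D3(BJ)/def2-SVP gives 5.9 kcal/mol; 0.8 kcal/mol apart, inside the margin. B3LYP-D3(BJ)/def2-SVP puts this step's reaction energy too high: on the same geometries ωB97M-V/def2-TZVP gives -0.2 kcal/mol.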